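`C#C[C@@H:2]1[O:8][CH2:9]1`

Three bonds have to change places in this rearrangement: C9-H2 forms, while C2-H2 breaks and C2-C9 breaks. The labelled reaction is `C#C[C@@H:2]1[O:8][CH2:9]1>>C#C[C-:2]=[O+:8][CH3:9]`. In the reactant `C#C[C@H:2]1[CH2:9][O:8]1`, C2, O8 and C9 make up a three-membered ring, and C2 also carries the ethynyl group and H2. In the product `C#C[C-:2]=[O+:8][CH3:9]` the ring is gone. C9 has become a methyl group attached to O8, and C2 is drawn with a negative formal charge and a double bond to a positively charged O8. The hydrogen thus travels from one ring carbon to the other while the carbon-carbon bond between them opens.

At the saddle point, three of the four named atoms form a ring, and a bond that changes lies outside it. The saddle point and the minima on both sides were optimised at B3LYP-D3(BJ)/def2-SVP in the gas phase; the two other levels considered are single points on those geometries.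

Two questions are open. How high is the barrier for a step that cuts two bonds and makes one? And by how much does that number differ among the three levels applied to this saddle point?

As to convention, energies are given in electronic energy at B3LYP-D3(BJ)/def2-SVP in the gas phase, unless something else is named, and a barrier is counted from the minimum at the reactant end of the path. For the climb itself the calculation finds a 75.1 kcal/mol barrier in electronic energy above the minimum at the reactant end of the path at B3LYP-D3(BJ)/def2-SVP in the gas phase. The same path ends with a reaction energy of 34.6 kcal/mol in electronic energy between the minima at the two ends of the path at B3LYP-D3(BJ)/def2-SVP in the gas phase.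

The next level in turn yields a 76.6 kcal/mol barrier in electronic energy above the minimum at the reactant end of the path at M06-2X/def2-TZVP//B3LYP-D3(BJ)/def2-SVP in the gas phase. Set against the geometry's own level, going from B3LYP-D3(BJ)/def2-SVP to M06-2X/def2-TZVP//B3LYP-D3(BJ)/def2-SVP, in electronic energy in the gas phase, raises the barrier, counted from the minimum at the reactant end of the path, by 1.4 kcal/mol. The accompanying single points give a reaction energy of 40.3 kcal/mol in electronic energy between the minima at the two ends of the path at M06-2X/def2-TZVP//B3LYP-D3(BJ)/def2-SVP in the gas phase.

The third level assigns to this saddle point a 75.0 kcal/mol barrier in electronic energy above the minimum at the reactant end of the path at ωB97M-V/def2-TZVP//B3LYP-D3(BJ)/def2-SVP in the gas phase. Here going from B3LYP-D3(BJ)/def2-SVP to ωB97M-V/def2-TZVP//B3LYP-D3(BJ)/def2-SVP, in electronic energy in the gas phase, moves the barrier, counted from the minimum at the reactant end of the path, by 0.1 kcal/mol, which counts as about the same. What this comparison covers is one saddle point and three levels, and its remaining entry is a reaction energy of 37.8 kcal/mol in electronic energy between the minima at the two ends of the path at ωB97M-V/def2-TZVP//B3LYP-D3(BJ)/def2-SVP in the gas phase.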